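What changes in this step, and what can its numbers tell me about a further step of the same class?

Start with the groups at the reacting atoms in the drawing: `[CH:3]#[N+:9][CH2-:6].C/[CH:2]=[CH:1]/[N+](=O)[O-]>>C[C@H:2]1[CH:3]=[N:9][CH2:6][C@@H:1]1[N+](=O)[O-]`. As drawn, from left to right, this step is a 1,3-dipolar cycloaddition of a nitrile ylide to an alkene. Let us take the two molecules in turn. In the nitrile ylide `[CH:3]#[N+:9][CH2-:6]`, C3 is an end carbon with one hydrogen, triple-bonded to N9, and N9 carries the positive formal charge. C6, at the other end, holds two hydrogens and the negative formal charge. In the alkene `C/[CH:2]=[CH:1]/[N+](=O)[O-]`, C2 bears a methyl group and C1 bears a nitro group. The product side has one molecule, `C[C@H:2]1[CH:3]=[N:9][CH2:6][C@@H:1]1[N+](=O)[O-]`, a five-membered ring with one nitrogen in it. Two new bonds appear there: C3-C2 forms and C6-C1 forms. C2-C1 drops to a single bond. The triple bond of the ylide stands as a carbon-nitrogen double bond in the ring, and the formal charges on N9 and C6 are gone. C2 and C1 are drawn as stereocentres in the product.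

The geometries come from B3LYP-D3(BJ)/def2-SVP and stay the same at both levels; the energies are electronic, in the gas phase; each reaction energy is taken between the separate, relaxed molecules of the two sides. At B3LYP/def2-SVP this step's reaction energy is -63.1 kcal/mol; at B3LYP-D3(BJ)/def2-SVP it is -69.3 kcal/mol: the reaction energy shifts by -6.2 kcal/mol. Over 262 counted steps of this class, the median shift is -7.4 kcal/mol and eight of ten fall between -9.0 kcal/mol and -6.1 kcal/mol; this step is among those counted and lies inside that span. With a further step of this class in hand, take 7.4 kcal/mol off the value at B3LYP/def2-SVP, and the result estimates that step's reaction energy at B3LYP-D3(BJ)/def2-SVP, with a margin of 1.6 kcal/mol, that span's farthest reach from its median; that margin is on the change of level alone. This step by the rule: -63.1 kcal/mol less 7.4 kcal/mol comes to -70.5 kcal/mol; the calculation at B3LYP-D3(BJ)/def2-SVP has -69.3 kcal/mol, 1.2 kcal/mol away, inside the margin.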